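The forecaster could see no number of the calculation; it could see the structures, the bonds that change, the level and the medium. The step as drawn is `COC(=O)C[N+:5](=[CH2:2])[O-:9].C/[CH:4]=[CH:6]/C(F)(F)F>>COC(=O)C[N:5]1[CH2:2][C@H:6](C(F)(F)F)[C@@H:4](C)[O:9]1`.

The step drawn here, read from left to right, is a 1,3-dipolar cycloaddition of a nitrone to an alkene. Partner A is `[CH2:2]=[N+:5]([O-:9])CC(=O)OC`, which bears C2, N5 and O9, and partner B is `C/[CH:4]=[CH:6]/C(F)(F)F`, which bears C4 and C6.

What can be read off the drawing? C2 is a methylene end doubly bonded to N5. N5 bears a formal positive charge and the ester arm, and O9 bears a formal negative charge. C4 and C6 are joined by a double bond, with the methyl group on C4 and the trifluoromethyl group on C6. C2-C6 and O9-C4 form. C2-N5 and C6-C4 each drop to a single bond, and a five-membered ring closes through N5, C2, C6, C4 and O9.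

Which of the forming bonds should be the more advanced? The forecaster reasoned that the trifluoromethyl group would make partner B electron poor. It mistakenly expected C2 to carry the larger coefficient of the filled orbital of partner A, when in a nitrone the oxygen carries it, and it expected C6 to be the more electrophilic alkene carbon, though that is probably C4. The methyl group on C4 was thought to disfavor early bonding there. The forecaster concluded that C2-C6 would be the more advanced of the two forming bonds at the transition state and that O9-C4 would trail it.

How high should the barrier be? The forecaster reasoned that partner B would be activated and that C2 would be open to approach. It expected a barrier below that of an unactivated alkene with the same partner A.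

What should the transition state look like? The forecaster pictured both forming bonds as clearly longer than final single bonds. It judged them too short to call the structure early. It concluded that the transition state would be central.

Now the calculation. The level is B3LYP-D3(BJ)/def2-TZVP//B3LYP-D3(BJ)/def2-SVP in the gas phase, the energies are given in electronic energy and a barrier is counted from the separated molecules, unless something else is named. How high is the climb? With the saddle point and the minima on both sides kept as optimised at B3LYP-D3(BJ)/def2-SVP, the barrier in electronic energy above the separated molecules in the gas phase comes to 7.3 kcal/mol at ωB97X-D/6-311+G(d,p), 3.3 kcal/mol at ωB97X-D/def2-SVP, 9.8 kcal/mol at ωB97X-D/def2-TZVP and 7.6 kcal/mol at B3LYP-D3(BJ)/def2-TZVP. The blind forecast of 14.5 kcal/mol for the barrier in electronic energy above the separated molecules at B3LYP-D3(BJ)/def2-TZVP//B3LYP-D3(BJ)/def2-SVP in the gas phase proved 6.9 kcal/mol too high.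

And the two sides of the step? The step as a whole comes with a reaction energy of -28.6 kcal/mol at B3LYP-D3(BJ)/def2-TZVP//B3LYP-D3(BJ)/def2-SVP in the gas phase, in electronic energy, between the separate, relaxed molecules of the two sides.

What does the climb cost each partner? The electronic distortion energy of partner A at B3LYP-D3(BJ)/def2-SVP in the gas phase, 12.8 kcal/mol, is larger than that of partner B, 10.1 kcal/mol. The calculation also finds an electronic interaction energy of -22.1 kcal/mol between the two distorted partners at the transition state at B3LYP-D3(BJ)/def2-SVP in the gas phase. On the orbital side, the gap from the HOMO of partner B to the LUMO of partner A at B3LYP-D3(BJ)/def2-SVP, 7.1 eV, is larger than the gap from the HOMO of partner A to the LUMO of partner B at B3LYP-D3(BJ)/def2-SVP, 5.5 eV.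

Where do the forming bonds stand? The exo saddle point has a single imaginary frequency of 355i cm-1, and the reacting atoms form a ring of five atoms there. Endo and exo go by the alkene's methyl group here, and not by its trifluoromethyl group. For the new carbon-carbon bond, the optimised structure has C2-C6 at 2.22 Å at the transition state. The forecast of 2.15 Å for C2-C6 proved 0.07 Å too short, which counts as a hit. On the oxygen side, the same structure has O9-C4 at 2.09 Å. The forecast of 2.32 Å for O9-C4 proved 0.23 Å too long. The path ends with C2-C6 at 1.55 Å at the product end of the path and O9-C4 at 1.44 Å.

How far have the bonds come? The charges are IAO charges and the bond orders are of Wiberg's kind, in the IAO basis, at B3LYP-D3(BJ)/def2-SVP. The saddle point shows C2-C6 with a bond order of 0.35 at the transition state and O9-C4 with a bond order of 0.35. On the side of the old bonds, the structure has C2-N5 with a bond order of 1.40 and C6-C4 with a bond order of 1.48. Along the path the bonds change in one stage. O9-C4 and C2-C6 are about equally far along at the transition state, with a synchronicity of 1.00 at the transition state. On average the two forming bonds stand at 36% of their change in bond order at the transition state. The blind forecast that the transition state would be central does not hold: the saddle point is early. On the same geometries the more reliable ωB97M-V/def2-TZVP gives this step a barrier of 7.3 kcal/mol and a reaction energy of -40.0 kcal/mol.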